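Question: for the reaction `O=[C:8](O)[OH:3].[O:6]1[CH2:9][CH2:1]1>>O=[C:8](O)[O:6][OH:3].[CH2:9]=[CH2:1]`, which bonds change, how far has each come at the saddle point, and how high is the barrier?

Read the structures as drawn. In `O=[C:8](O)[OH:3]` the carbon C8 carries a carbonyl oxygen and two hydroxyl groups, and O3 is the oxygen of one of them. In `[O:6]1[CH2:9][CH2:1]1` the oxygen O6 sits in a three-membered ring with the two methylene carbons C9 and C1. In the products `O=[C:8](O)[O:6][OH:3]` and `[CH2:9]=[CH2:1]`, O6 stands between C8 and O3, and the two methylene carbons share a double bond. So C8-O6 forms and O6-O3 forms, while C8-O3 breaks, O6-C9 breaks and O6-C1 breaks. The hydrogen on O3 stays on O3 on both sides.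

The forecaster reasoned that an oxygen atom is formally inserted into a sigma bond here, with no proton relay to ease it. It reasoned further that four bonds change around one oxygen, so the barrier should be very high. The forecaster expected ethene to be largely expelled at the saddle point, with O6-C1 stretched accordingly. The forecaster thought that the migrating hydroxyl group would stay partly attached to C8 while it bonds to O6, so that C8-O3 should be stretched to a lesser degree. The forecaster concluded that the ring bond would have given up more of its bond order than the acyl bond, and that O6-C1 would be the one further along.

The saddle point and the energies are the RGD1 data set's: electronic energies at B3LYP-D3/TZVP in the gas phase, each side as the set optimised it, each molecule on its own. The set assigned the saddle point to this reaction with a trained classifier and reports no path followed from it at a DFT level. Bond orders (Wiberg, IAO basis) and IAO charges are ours, at B3LYP-D3(BJ)/def2-SVP on the set's geometries.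

How long are the five bonds at the saddle point? The optimised structure has C8-O6 at 1.44 Å and O6-O3 at 1.88 Å and C8-O3 at 1.80 Å and O6-C9 at 2.06 Å and O6-C1 at 2.02 Å at the transition state. On the acyl bond, the forecast of 1.75 Å for C8-O3 was 0.05 Å too short, which counts as a hit. The forecast of 2.00 Å for O6-C1 was 0.02 Å too short, which counts as a hit.

How far has each bond come? Among the breaking bonds, C8-O3 has made 69% of its change in bond order, and O6-C1 has made 65% of its change in bond order. For the second ring bond, O6-C9 has made 68% of its change in bond order. Concerning the acyl bond and the ring bond, the blind forecast that O6-C1 would be further along than C8-O3 at the transition state does not hold: at the transition state, C8-O3 and O6-C1 are about equally far along. Of the forming bonds, C8-O6 has made 77% of its change in bond order at the transition state, and O6-O3 has made 49% of its change in bond order. The bond between the two oxygens stands apart: at the transition state, O6-O3 is less advanced than C8-O3. Between the methylene carbons the analysis shows a bond order of 1.52 for C9-C1 at the transition state. As to where the structure stands between the two sides, the saddle point is late.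

How high is the barrier? The calculation finds a 76.1 kcal/mol barrier above the separate reactants. Against that number, the blind forecast of 90.0 kcal/mol for the barrier was 13.9 kcal/mol too high. The two sides differ by a 36.3 kcal/mol reaction energy. The back reaction faces a reverse barrier of 39.8 kcal/mol above the separate products.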